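We begin with the first thing the forecaster looked at, the two molecules and the ends that have to join: `COC(=O)[CH:8]=[N+:3]=[N-:6].CC(=O)N(C)C[C:1]#[CH:4]>>COC(=O)[C@H:8]1[N:3]=[N:6][C:1](CN(C)C(C)=O)=[CH:4]1`. The step drawn here, read from left to right, is a 1,3-dipolar cycloaddition of a diazo compound to an alkyne. Partner A is `COC(=O)[CH:8]=[N+:3]=[N-:6]`, which bears N3, N6 and C8, and partner B is `[CH:4]#[C:1]CN(C)C(C)=O`, which bears C1 and C4.

Let us read the drawing slowly. C8 carries the ester group and is bonded to N3, and N6 is the terminal nitrogen. C4 is the terminal carbon of the triple bond, and C1 carries the methylene arm that leads to the amide nitrogen. Two bonds form, C8-C4 and N6-C1, and a five-membered ring closes through C8, N3, N6, C1 and C4. In the drawn product, C8-N3 drops to a single bond and C4-C1 drops to a double bond.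

The forecaster reasoned that the two new bonds should not form in step. The forecaster judged C8 to be the more nucleophilic end of the diazo unit and C4 to be the more accessible end of the triple bond. It concluded that the carbon-carbon bond should be further along than the bond from N6 to C1. That second bond would pair a terminal nitrogen with the substituted C1, and the forecaster expected it to stay longer at the saddle point.

Then comes the height of the climb. The forecaster argued that this alkyne was only weakly activated and that bending a linear alkyne would cost real energy. It expected the barrier to carry that cost.

For the look of the saddle point, the forecaster pictured bonds that would still be long and reactants that would be only modestly bent. It also reasoned that the energy released would be too small to make the transition state very reactant-like. The forecaster concluded that the transition state would be central.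

Now we turn to the calculation. Along the path the bonds change in one stage. At the top of the path stands a saddle point with a single imaginary frequency of 501i cm-1.

We start at the carbon end of the new ring. The optimised structure has a C8-C4 distance of 2.20 Å at the transition state. The forecast of 2.22 Å for C8-C4 came out 0.02 Å too long, which counts as a hit.

At the nitrogen end we read an N6-C1 distance of 2.25 Å. The forecast of 2.40 Å for N6-C1 came out 0.15 Å too long, which counts as a hit.

For comparison, the finished ring has a C8-C4 distance of 1.49 Å at the product end of the path and an N6-C1 distance of 1.44 Å. And what moves in the imaginary mode? Of the stretching of the two forming bonds in the imaginary mode, C8-C4 makes up 60%; of the stretching of the two forming bonds in the imaginary mode, N6-C1 makes up 40%.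

How far have the bonds come at the saddle point? We need a convention on the board for that: the charges are IAO charges and the bond orders are of Wiberg's kind, in the IAO basis, at B3LYP-D3(BJ)/def2-SVP. The pair that is forming shows C8-C4 with a bond order of 0.33 at the transition state and N6-C1 with a bond order of 0.29. Beside them, the calculation has C8-N3 with a bond order of 1.26, C4-C1 with a bond order of 2.51 and N3-N6 with a bond order of 2.28. Measured along the whole path, C8-C4 stands at 32% of its change in bond order, and N6-C1 stands at 27% of its change in bond order. The two forming bonds have made 29% of their change in bond order on average. The blind forecast that the transition state would be central does not hold: the saddle point is early.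

What about electrons crossing between the two molecules? Partner A has given up 0.05 e of charge at the transition state, and partner B has taken up 0.05 e of charge at the transition state. Turning to the frontier orbitals, the gap from the HOMO of partner B to the LUMO of partner A at B3LYP-D3(BJ)/def2-SVP, 4.7 eV, is smaller than the gap from the HOMO of partner A to the LUMO of partner B at B3LYP-D3(BJ)/def2-SVP, 7.3 eV.

Before any energy goes on the board, we fix one more convention: unless the sentence names something else, read every energy as electronic energy at ωB97M-V/def2-TZVP on geometries from B3LYP-D3(BJ)/def2-SVP in the gas phase and every barrier as measured from the separated molecules. Across the whole step we have a -50.7 kcal/mol reaction energy in electronic energy between the separate, relaxed molecules of the two sides at ωB97M-V/def2-TZVP//B3LYP-D3(BJ)/def2-SVP in the gas phase.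

Now the climb itself. We pay to bend each molecule into its shape at the saddle point, and we recover energy once the two bent molecules interact. The electronic distortion energy of partner A at B3LYP-D3(BJ)/def2-SVP in the gas phase, 22.5 kcal/mol, is larger than that of partner B, 11.3 kcal/mol. The 22.5 kcal/mol of electronic energy to distort partner A, the 11.3 kcal/mol of electronic energy to distort partner B and the electronic interaction energy of -20.9 kcal/mol between them add up to the barrier of 12.9 kcal/mol in electronic energy above the separated molecules at B3LYP-D3(BJ)/def2-SVP in the gas phase.

Last on the board stands a barrier that comes to 18.4 kcal/mol in electronic energy above the separated molecules at ωB97M-V/def2-TZVP//B3LYP-D3(BJ)/def2-SVP in the gas phase. The blind forecast of 19.5 kcal/mol for the barrier in electronic energy above the separated molecules at ωB97M-V/def2-TZVP//B3LYP-D3(BJ)/def2-SVP in the gas phase came out 1.1 kcal/mol too high, which counts as a hit.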